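In `[CH2:7]=[S+:5][O-:3].C[C:9](C)=[CH:6]c1ccncc1>>C[C:9]1(C)[CH2:7][S:5][O:3][C@H:6]1c1ccncc1` two bonds have to form, C7-C9 and O3-C6, and two others each drop to a single bond, C7-S5 and C9-C6. The step drawn here, read from left to right, is a 1,3-dipolar cycloaddition of a sulfine (a thiocarbonyl oxide) to an alkene.

The sulfine `[CH2:7]=[S+:5][O-:3]` is a chain of three atoms: C7, S5 and O3. C7 is a methylene end that carries two hydrogens and no other substituent. S5 is the central atom and bears the formal positive charge, and O3 is the terminal atom and bears the formal negative charge. As drawn, C7 is joined to S5 by a double bond and S5 to O3 by a single bond. The alkene `C[C:9](C)=[CH:6]c1ccncc1` has its double bond between C9 and C6. C9 bears two methyl groups and no hydrogen. C6 bears one hydrogen and a pyridine ring, attached through the ring carbon opposite the ring nitrogen.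

The two ends of the chain meet the two ends of the double bond: the methylene carbon C7 goes to C9, the carbon with the two methyl groups, and O3 goes to C6, the carbon with the pyridine ring. The central atom S5 gains no new partner. The product `C[C:9]1(C)[CH2:7][S:5][O:3][C@H:6]1c1ccncc1` is a five-membered ring with the sequence C9, C7, S5, O3, C6. Sulfur and oxygen remain neighbours in that ring, and S5-O3 is drawn as a single bond on both sides of the arrow. The formal charges on S5 and O3 are absent from the product. C9 is now a quaternary ring carbon, bonded to its two methyl groups, to C7 and to C6. C7 stands between C9 and S5 as a ring methylene. C6 carries O3, C9, its hydrogen and the pyridine ring, and it is drawn as a stereocentre. The pyridine ring and the two methyl groups are the same on both sides of the arrow. The transition state of this step is endo, and in it the reacting atoms form a ring of five atoms.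

Energies are electronic, at B3LYP-D3(BJ)/def2-SVP in the gas phase, counted from the complex of the two partners; how far a bond has come means the share made of its change in Wiberg bond order between the path's two ends. This step's barrier is 19.4 kcal/mol and its reaction energy -35.0 kcal/mol. The saddle point in numbers: C7-C9 2.13 Å (bond order 0.43) and O3-C6 2.38 Å (bond order 0.23). The 299 steps of its class, computed alike, have a median of 37% for how far the two forming bonds have come at the saddle point, and eight of ten lie between 33% and 39%; here it is 34% on the mean: this step lies at the lower edge of that span, within a point of its end. These steps split at their median reaction energy, -30.6 kcal/mol: the more downhill half has its saddle points at a median of 36%, the other half at 38%: in this class the bonds have come less far at the saddle points of the more downhill steps; this step is of the more downhill half. Beside two other classes computed alike, from the most downhill on, each with its median reaction energy and the median of how far the bonds have come at its saddle points: a 1,3-dipolar cycloaddition of a nitrile ylide to an alkene, 166 steps: -61.9 kcal/mol, 23%; this step's class, 299 steps: -30.6 kcal/mol, 37%; a 1,3-dipolar cycloaddition of nitrous oxide to an alkene, 71 steps: +0.9 kcal/mol, 42%. Eight of ten or more of the steps of this step's class keep within 4 points of its median; allow for as much on a next step of the class; less far the more downhill that next step is. The def2-SVP basis is too small for the bonds of oxidised sulfur. With the geometries unchanged, a better level, ωB97M-V/def2-TZVP, gives this step a barrier of 28.6 kcal/mol and a reaction energy of -29.9 kcal/mol. At ωB97M-V/def2-TZVP the median reaction energy for this step's class would be about -27 kcal/mol in place of -30.6 kcal/mol. At ωB97M-V/def2-TZVP the median reaction energy for the 1,3-dipolar cycloaddition of a nitrile ylide to an alkene would be about -70 kcal/mol in place of -61.9 kcal/mol. At ωB97M-V/def2-TZVP the median reaction energy for the 1,3-dipolar cycloaddition of nitrous oxide to an alkene would be about -5 kcal/mol in place of +0.9 kcal/mol, so over half of the steps counted for it are downhill, not uphill.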